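Exam question: for the step `COCc1cc[c:10]2c(c1)[c:6]([C:3](=[O:2])[O-:5])[n:4][o:1]2>>COCc1cc[c:10]([O-:1])c([C:6]#[N:4])c1.[C:3](=[O:2])=[O:5]`, how do the bonds change on the way from reactant to products, and how high is the barrier?

Which of the two breaking bonds, C3-C6 or N4-O1, has come further at the transition state?

As drawn, from left to right, this step is a Kemp decarboxylation, in which a 1,2-benzisoxazole-3-carboxylate loses carbon dioxide as the N-O bond breaks, drawn as one step.

Answer: start from the drawn structures. The reactant has a five-membered ring fused to a benzene ring, and the benzene ring bears a methoxymethyl group. O1, N4 and C6 stand side by side in the smaller ring, and O1 is also bonded to C10. C6 carries the carboxylate carbon C3, which holds O2 and O5, and the formal negative charge is drawn on O5. In the products, O1 stands on C10 and carries the formal negative charge, C6 and N4 make up a cyano group, and C3, O2 and O5 leave as carbon dioxide. Two bonds break, C3-C6 and N4-O1, and none forms. The questions are then how far each bond has stretched, how far each has changed in bond order, and how much negative charge O1 has taken up at the saddle point.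

The optimised structure at the start has a C3-C6 distance of 1.53 Å at the reactant end of the path and an N4-O1 distance of 1.40 Å. The saddle point shows C3-C6 at 1.80 Å and N4-O1 at 2.13 Å at the transition state.

To judge progress, by bond order is meant the Wiberg bond order in the IAO basis, by charge the IAO charge, at B3LYP-D3(BJ)/ma-def2-SVP (with p functions on hydrogen). The bond order of N4-O1 at the transition state, 0.35, is smaller than that of C3-C6, 0.50. C3-C6 stands at 45% of its change in bond order at the transition state, and N4-O1 stands at 67% of its change in bond order. Along the path C3-C6 lags behind N4-O1, with a synchronicity of 0.80 at the transition state.

What of the cyano group that appears in the product? The transition state has C6-N4 with a bond order of 2.14 at the transition state.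

And the negative charge on the oxygen that ends up on the ring? The computed values are -0.21 e on O1 at the reactant end of the path and -0.52 e on O1 at the transition state.

Where does this point lie on the path, and what does the path look like? The saddle point is central, and the path has a single stage.

How high is the step, and where does it end? For the energies, here the level is ωB97M-V/def2-TZVP//B3LYP-D3(BJ)/ma-def2-SVP (with p functions on hydrogen) in a conductor-like polarizable continuum model of acetonitrile, energies are told in electronic energy and a barrier is measured from the minimum at the reactant end of the path, save where something else is named; the geometries were optimised in that medium too. The calculation puts the climb at a 28.4 kcal/mol barrier at ωB97M-V/def2-TZVP//B3LYP-D3(BJ)/ma-def2-SVP (with p functions on hydrogen) in a conductor-like polarizable continuum model of acetonitrile, in electronic energy, above the minimum at the reactant end of the path. The step closes with a -24.4 kcal/mol reaction energy at ωB97M-V/def2-TZVP//B3LYP-D3(BJ)/ma-def2-SVP (with p functions on hydrogen) in a conductor-like polarizable continuum model of acetonitrile, in electronic energy, between the minima at the two ends of the path.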